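Start at the reactant end of the path, before any bond has started to change: two molecules, a sulfoxide and a peracid, and nothing has moved yet. The reaction as drawn is `CC[S@:9](=O)COC(C)=O.C[C:5](=[O:3])[O:1][OH:4]>>CC[S@:9](=O)(COC(C)=O)=[O:4].C[C:5]([OH:3])=[O:1]`. As drawn, from left to right, this step is an oxidation of a sulfoxide to a sulfone by a peracid.

Look at the sulfoxide `CC[S@:9](=O)COC(C)=O` from the sulfur outward. S9 carries three groups as drawn: an ethyl group, one doubly bonded oxygen and a methylene group. That methylene is tied through an oxygen to an acetyl group, which puts an acetate ester on the carbon next to S9. S9 is also drawn with a defined handedness.

The peracid `C[C:5](=[O:3])[O:1][OH:4]` is peracetic acid. Its chain runs from a methyl group to C5, which holds O3 by a double bond, then on to O1 and O4. O4 carries H4. O1 and O4 are the two oxygens of the peroxide link, with C5 next to O1 and H4 on O4. So the reacting atoms on this side are one carbon, three oxygens and one hydrogen, and the only group they bear is the methyl group on C5.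

Now read across to the products. S9-O4 forms: the outer peroxide oxygen ends up on the sulfur, and the sulfone `CC[S:9](=O)(=[O:4])COC(C)=O` has two doubly bonded oxygens on S9, beside the same ethyl and methylene groups. O4-O1 breaks, and O4-H4 breaks as well. H4 does not travel with O4 to the sulfur. H4-O3 forms, which keeps that hydrogen on the acid side of the reaction.

What remains of the peracid is acetic acid, `C[C:5](=[O:1])[OH:3]`. C5 keeps its methyl group and both of its oxygens, but those two oxygens swap jobs. O1-C5 rises to a double bond, and C5-O3 drops to a single bond. O3, the carbonyl oxygen of the peracid, is now the hydroxyl oxygen, and O1, once the link to O4, is now the carbonyl oxygen.

Two bonds form and two break in the same step. The ethyl group, the methylene, the acetate ester and the oxygen already on S9 are drawn alike on both sides.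

Counted from the complex of the two partners, the energies are electronic, at B3LYP-D3(BJ)/def2-SVP in the gas phase; how far a bond has come is measured by the share made of its change in Wiberg bond order from end to end of the path. The barrier comes to 15.1 kcal/mol, the reaction energy to -61.6 kcal/mol. At the saddle point S9-O4 measures 2.16 Å (bond order 0.32), H4-O3 measures 1.70 Å (bond order 0.12), O4-H4 measures 1.00 Å (bond order 0.73) and O4-O1 measures 1.78 Å (bond order 0.53). The 47 steps of its class, computed alike, have a median of 24% for how far the four forming and breaking bonds have come at the saddle point, and eight of ten lie between 21% and 26%; here it is 22% on the mean: this step lies at the lower edge of that span, within a point of its end. Halved at the median of their reaction energies, -64.1 kcal/mol, these steps show a median of 23% at the saddle points of the more downhill half and of 25% in the other half: 2 points apart, the more downhill half the less far along, but step by step the tie is weak (a correlation of +0.46 between reaction energy and progress; under +0.50): in this class the two halves do not part clearly; this step is of the less downhill half. Its class beside two others computed alike, in the order of their median reaction energies; each gives that median and the median of how far the bonds have come at the saddle points: this step's own class, 47 steps: -64.1 kcal/mol, 24%; 227 steps of the kind a 1,3-dipolar cycloaddition of an azimine to an alkene: -29.2 kcal/mol, 38%; 92 steps of the kind an uncatalysed transfer of two hydrogens from an alcohol to an imine: +4.0 kcal/mol, 51%. A next step of this step's class has 3 points to allow for around the class's median: eight of ten or more of its steps keep within that. A basis as small as def2-SVP describes oxidised sulfur poorly. On the same geometries the more reliable ωB97M-V/def2-TZVP gives this step a reaction energy of -75.6 kcal/mol. At ωB97M-V/def2-TZVP the median reaction energy for this step's class would be about -78 kcal/mol in place of -64.1 kcal/mol.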